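What is the barrier of this step, when one saddle point seems to carry several numbers?

Take the step as drawn: `Cl[C:2]1=[CH:7]C[CH:8]=[CH:4]1.Fc1cccc([CH:5]=[O:9])c1>>Fc1cccc([C@@H:5]2[C@@H:8]3C[C@@H:7]([C:2](Cl)=[CH:4]3)[O:9]2)c1`. The ring on the left has five atoms. C2 carries the chlorine, and its neighbours are C7 and C4. C2 and C7 share one double bond, C8 and C4 share the other, and a methylene group links C7 to C8. In the other molecule, C5 holds O9 by a double bond and also carries a hydrogen and a fluorophenyl ring. The chlorine therefore stands next to C7, one reacting atom, and the fluorophenyl ring stands directly on C5, another.

The step drawn here, read from left to right, is a hetero-Diels-Alder reaction of a diene with a heterodienophile.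

Two bonds form, C8-C5 and C7-O9. C5-O9 drops to a single bond, C2-C7 and C8-C4 drop to single bonds, and C4-C2 rises to a double bond. The transition state is exo, and its reacting atoms form a ring of six atoms.

How high does that saddle point stand? In which kind of energy, and counted from where?

Unless the sentence names something else, read every energy as electronic energy at ωB97M-V/def2-TZVP on geometries from B3LYP-D3(BJ)/def2-SVP in the gas phase and every barrier as measured from the separated molecules. On that footing the calculation gives a 22.3 kcal/mol barrier in electronic energy above the separated molecules at ωB97M-V/def2-TZVP//B3LYP-D3(BJ)/def2-SVP in the gas phase. Think of the kinds of energy as a ladder, all for the same saddle point. The next rung carries a 24.2 kcal/mol barrier in electronic energy with zero-point energy above the separated molecules at ωB97M-V/def2-TZVP//B3LYP-D3(BJ)/def2-SVP in the gas phase. One rung on stands a 23.5 kcal/mol barrier in enthalpy above the separated molecules at ωB97M-V/def2-TZVP//B3LYP-D3(BJ)/def2-SVP in the gas phase. The rung beyond that holds a 37.5 kcal/mol barrier in free energy (harmonic, 1 atm) above the separated molecules at ωB97M-V/def2-TZVP//B3LYP-D3(BJ)/def2-SVP in the gas phase.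

The treatment of low modes after Grimme gives each vibration an entropy between that of a harmonic oscillator and that of a free rotor, nearer the rotor the softer the vibration, while zero-point energy and enthalpy stay harmonic. That treatment yields a 38.4 kcal/mol barrier in free energy (low modes after Grimme, 1 atm) above the separated molecules at ωB97M-V/def2-TZVP//B3LYP-D3(BJ)/def2-SVP in the gas phase.

The standard state is the last setting to change. The harmonic vibrations then give a 35.6 kcal/mol barrier in free energy (harmonic, 1 M) above the separated molecules at ωB97M-V/def2-TZVP//B3LYP-D3(BJ)/def2-SVP in the gas phase. The low-mode treatment then gives a 36.5 kcal/mol barrier in free energy (low modes after Grimme, 1 M) above the separated molecules at ωB97M-V/def2-TZVP//B3LYP-D3(BJ)/def2-SVP in the gas phase.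

Now the zero of the count. Until now every barrier has stood over the separated molecules. The two partners also form a complex, a minimum of its own. Over that minimum the calculation places a 29.1 kcal/mol barrier in electronic energy above the complex of the two partners at ωB97M-V/def2-TZVP//B3LYP-D3(BJ)/def2-SVP in the gas phase. The same minimum also carries a 32.8 kcal/mol barrier in free energy (harmonic, 1 atm) above the complex of the two partners at ωB97M-V/def2-TZVP//B3LYP-D3(BJ)/def2-SVP in the gas phase.

How far apart do the two zeros lie? Counted from the complex of the two partners the barrier in electronic energy at B3LYP-D3(BJ)/def2-SVP in the gas phase is 9.3 kcal/mol higher than counted from the separated molecules. The depth of the complex is no sharp number here: in a double-zeta basis close partners borrow each other's basis functions, and that lowers both the complex and the transition state by a few kcal/mol against the separated molecules.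

Where does the step lead?

The step shows a reaction energy of 2.8 kcal/mol in electronic energy between the minima at the two ends of the path at B3LYP-D3(BJ)/def2-SVP in the gas phase.

The step has a reaction energy of -3.0 kcal/mol in electronic energy between the minima at the two ends of the path at ωB97M-V/def2-TZVP//B3LYP-D3(BJ)/def2-SVP in the gas phase.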